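Read from the labelled structures, `Fc1ccccc1/[CH:5]=[CH:9]/[CH2:4][O:7][C:1](C(Cl)(Cl)Cl)=[NH:3]>>Fc1ccccc1[C@H:5]([NH:3][C:1](C(Cl)(Cl)Cl)=[O:7])[CH:9]=[CH2:4]` places an aryl ring on C5, its fluorine on the ring carbon next to the point of attachment, and a trichloromethyl group on C1. The step drawn here, read from left to right, is a [3,3]-sigmatropic rearrangement of an allylic imidate to an amide (the Overman type). In the reactant, C1 bears a double bond to N3 and a single bond to O7, and N3 carries one hydrogen. O7 is joined to the methylene carbon C4, and C4 to C9. C9 is linked by a double bond to C5, with C4 and the aryl ring drawn trans across that double bond, and C9 and C5 each carry one hydrogen. One bond forms and one breaks: N3-C5 forms, joining the nitrogen to the aryl-bearing carbon, and O7-C4 breaks. In the same step, C1-O7 rises to a double bond and N3-C1 drops to a single bond, while C4-C9 rises to a double bond and C9-C5 drops to a single bond. In the calculation, the reacting atoms form a ring of six atoms at the saddle point, and its shape is a chair. In the product, `[CH2:4]=[CH:9][C@@H:5]([NH:3][C:1](=[O:7])C(Cl)(Cl)Cl)c1ccccc1F`, the new carbonyl at C1 belongs to an amide whose nitrogen N3 is bonded to C5. C5 is a stereocentre carrying hydrogen, the aryl ring, N3 and C9, and C4 is the terminal methylene of a new vinyl group. Gas phase, electronic energies, barriers from the reactant at its lowest located minimum; the geometries come from B3LYP-D3(BJ)/def2-SVP. 29.6 kcal/mol at B3LYP-D3(BJ)/def2-SVP, 27.6 kcal/mol at B3LYP-D3(BJ)/def2-TZVP: this step's barrier moves by -2.0 kcal/mol between the two. Eight of ten of the 211 steps of its class computed alike show a move between -2.4 kcal/mol and 0.0 kcal/mol, with a median of -1.4 kcal/mol: this step lies inside that span. For a next step of this class computed alike, add the class's median to its barrier at B3LYP-D3(BJ)/def2-SVP and allow 1.4 kcal/mol either way for the barrier at B3LYP-D3(BJ)/def2-TZVP: eight of ten or more of the counted steps lay inside. Left as it stands, this step's 29.6 kcal/mol at B3LYP-D3(BJ)/def2-SVP lies 2.0 kcal/mol from its barrier at B3LYP-D3(BJ)/def2-TZVP; the sum with the median, 28.2 kcal/mol, is 0.6 kcal/mol off, within the allowance. The 211 steps counted include this step. With the geometries unchanged, a better level, ωB97M-V/def2-TZVP, gives this step a barrier of 35.0 kcal/mol.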